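Look at the reacting atoms in this structure and ask what sits on each of them: `COC(=O)c1ccc(/[N:4]=[CH:8]/[O:5][C:3](C)=O)cc1>>COC(=O)c1ccc([N:4]([CH:8]=[O:5])[C:3](C)=O)cc1`. As drawn, from left to right, this step is a Mumm rearrangement.

What do you see on the left? You see one molecule, and its reacting atoms form a chain: N4, C8, O5, C3. N4 bears a benzene ring, and that ring carries a methyl ester group at the position opposite N4. N4 is joined to C8 by a double bond. C8 bears one hydrogen, and its remaining single bond goes to O5. O5 links C8 to C3. And what is C3? It is the carbonyl carbon of an acetyl group: it bears a methyl group and a doubly bonded oxygen, which carries no label.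

What enters or leaves? Nothing does: the arrow links two isomers. The benzene ring, the methyl ester group and the methyl group on C3 stand untouched on both sides.

Which bonds must change to reach the right-hand side? One bond forms and one breaks: the new bond N4-C3 forms, and O5-C3 breaks. Two more change as drawn: C8-O5 rises to a double bond, and C8-N4 drops to a single bond.

And what is new in the product? N4 now bears three carbons: that of the benzene ring, C3 of the acetyl group, and C8, which has become a formyl carbon holding its hydrogen and O5 as a carbonyl oxygen.

On geometries from B3LYP-D3(BJ)/def2-SVP throughout: electronic energies in the gas phase, with barriers from the reactant at its lowest located minimum. This step's barrier reads 22.3 kcal/mol at B3LYP-D3(BJ)/def2-SVP and 21.9 kcal/mol at B3LYP-D3(BJ)/def2-TZVP, a move by -0.4 kcal/mol. For that change the class's median is 0.0 kcal/mol over 39 steps computed alike; eight of ten lie between -0.5 kcal/mol and +0.5 kcal/mol; this step lies inside that span. A small median move, 0.0 kcal/mol: on a next step of this class computed alike allow for 0.5 kcal/mol around the barrier at B3LYP-D3(BJ)/def2-SVP with the median added: so near the sum came to the barrier at B3LYP-D3(BJ)/def2-TZVP in eight of ten or more of these steps. For this step too the sum came within the allowance: 22.3 kcal/mol, 0.4 kcal/mol from its barrier at B3LYP-D3(BJ)/def2-TZVP.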